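The difluoromethyl member is drawn as `FC(F)[CH2:4][OH:9].COC[C:1](C)=[O:3]>>FC(F)[CH:4]=[O:9].COC[C@H:1](C)[OH:3]`, and the methoxymethyl member as `COC[CH2:4][OH:9].COC[C:1](C)=[O:3]>>COC[CH:4]=[O:9].COC[C@@H:1](C)[OH:3]`. Read from left to right, both reactions drawn here are of one class: each is an uncatalysed transfer of two hydrogens from an alcohol to a carbonyl group.

The single change between the two structures lies on the alcohol: the difluoromethyl member has a difluoromethyl group on C4, and the methoxymethyl member has a methoxymethyl group there. In each alcohol, C4 also carries H4 and O9, and O9 carries H9. The changed group thus sits directly on a reacting atom, one that gives up its bond to H4. The carbonyl partner is the same ketone in both members, with C1 double-bonded to O3 and bearing a methyl group and a methoxymethyl group. Two bonds form, H4-C1 and H9-O3, and two break, H4-C4 and O9-H9. C4-O9 rises to a double bond, and C1-O3 drops to a single bond. The alcohol becomes an aldehyde with C4 as its carbonyl carbon and O9 as its carbonyl oxygen: difluoroacetaldehyde in the difluoromethyl member, methoxyacetaldehyde in the methoxymethyl member. The ketone becomes a secondary alcohol with the same connectivity in both members.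

The two barriers have the same kind of zero: the separated molecules; the geometries come from B3LYP-D3(BJ)/def2-SVP for both levels; every barrier below is an electronic energy in the gas phase; two barriers that lie 1.0 kcal/mol or less apart count as too close to call. At B3LYP-D3(BJ)/def2-SVP the barrier is 22.0 kcal/mol for the difluoromethyl member and 22.2 kcal/mol for the methoxymethyl member; with 0.2 kcal/mol between the two, the barriers are too close to call. At ωB97M-V/def2-TZVP one finds a barrier of 32.8 kcal/mol for the difluoromethyl member and of 31.7 kcal/mol for the methoxymethyl member, a gap of 1.1 kcal/mol with the methoxymethyl member as the lower. With the change of level the difluoromethyl member's barrier moves by +10.8 kcal/mol and the methoxymethyl member's by +9.5 kcal/mol; taken as the methoxymethyl member's barrier less the difluoromethyl member's, the gap is +0.2 kcal/mol at B3LYP-D3(BJ)/def2-SVP and -1.1 kcal/mol at ωB97M-V/def2-TZVP, a move of 1.3 kcal/mol. Across 250 counted pairs of 226 reactions in this class, 9.1 kcal/mol is the median size of a barrier's move and 0.4 kcal/mol that of a gap's; eight of ten gaps move by 0.8 kcal/mol or less; among the 136 pairs with a called gap at B3LYP-D3(BJ)/def2-SVP the order is the same at ωB97M-V/def2-TZVP for 101, the other way round for none and too close to call for 35; this pair is among those counted. As for a further pair of this class, the estimate of the gap at ωB97M-V/def2-TZVP is the gap at B3LYP-D3(BJ)/def2-SVP, to within 0.8 kcal/mol in eight cases of ten; the barriers themselves move at least twice as far: 9.1 kcal/mol in the median against 0.4 kcal/mol; what is counted is what the change of level does to a pair's gap, not the error of either level. With 1.3 kcal/mol, the move of this pair's gap lies beyond the allowance of 0.8 kcal/mol; and an order that cannot be called at B3LYP-D3(BJ)/def2-SVP is called at ωB97M-V/def2-TZVP: the lower barrier is the methoxymethyl member's.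

How often such an estimate holds was counted on some computed cases of the class; for further cases it may hold less often.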